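Two bonds have to be made in `[CH:2]#[N+:4][CH2-:3].CC(C)O[C:8]1=[CH:9]CCC1>>CC(C)O[C@:8]12CCC[C@H:9]1[CH2:3][N:4]=[CH:2]2`: C2-C8 and C3-C9. And what has to break? As drawn, no bond breaks, C2-N4 drops from a triple to a double bond, and C8-C9, the double bond of the ring, drops to a single bond. Now look at the ends that meet. C2 and C3 are the two carbons on N4, which bears the formal positive charge, while C3 bears the formal negative charge. C8 carries the isopropoxy group, C9 carries a hydrogen, and both belong to a five-membered ring. Go round the atoms C2, N4, C3, C9 and C8 and you see a second five-membered ring, which shares C8-C9 with the original one.

As drawn, from left to right, this step is a 1,3-dipolar cycloaddition of a nitrile ylide to an alkene.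

The saddle point and the minima on both sides were optimised at B3LYP-D3(BJ)/def2-SVP, and every other level you meet today is a single point on those geometries. Two questions are open. How high is the saddle point? And how far does that number differ from level to level?

What follows is electronic energy at B3LYP-D3(BJ)/def2-SVP in the gas phase, with each barrier counted from the separated molecules, wherever nothing else is named. Start at the level of the geometry, then. The calculation finds a barrier of 9.5 kcal/mol above the separated molecules, in electronic energy at B3LYP-D3(BJ)/def2-SVP in the gas phase. And the two ends of the step? Between them lies a reaction energy of -65.6 kcal/mol between the separate, relaxed molecules of the two sides, in electronic energy at B3LYP-D3(BJ)/def2-SVP in the gas phase.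

What do you get if you change only the basis set? A single point on these structures comes to a barrier of 11.6 kcal/mol above the separated molecules, in electronic energy at B3LYP-D3(BJ)/def2-TZVP//B3LYP-D3(BJ)/def2-SVP in the gas phase. For the two ends, the same change of basis set brings a reaction energy of -61.3 kcal/mol between the separate, relaxed molecules of the two sides, in electronic energy at B3LYP-D3(BJ)/def2-TZVP//B3LYP-D3(BJ)/def2-SVP in the gas phase. Set that barrier beside the one you started from: with B3LYP-D3(BJ)/def2-SVP as the reference, B3LYP-D3(BJ)/def2-TZVP//B3LYP-D3(BJ)/def2-SVP gives a barrier, counted from the separated molecules, that is 2.1 kcal/mol higher, in electronic energy in the gas phase.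

Now turn to the other name on your list, M06-2X/6-311+G(d,p). Its single points on the saddle point and the minima yield a barrier of 11.2 kcal/mol above the separated molecules, in electronic energy at M06-2X/6-311+G(d,p)//B3LYP-D3(BJ)/def2-SVP in the gas phase. The two ends stand at a reaction energy of -71.6 kcal/mol between the separate, relaxed molecules of the two sides, in electronic energy at M06-2X/6-311+G(d,p)//B3LYP-D3(BJ)/def2-SVP in the gas phase. Against the starting level, with B3LYP-D3(BJ)/def2-SVP as the reference, M06-2X/6-311+G(d,p)//B3LYP-D3(BJ)/def2-SVP gives a barrier, counted from the separated molecules, that is 1.7 kcal/mol higher, in electronic energy in the gas phase.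

One level remains, M06-2X/def2-TZVP. What does it say of the saddle point? Here you read a barrier of 13.4 kcal/mol above the separated molecules, in electronic energy at M06-2X/def2-TZVP//B3LYP-D3(BJ)/def2-SVP in the gas phase. Its figure for the two ends is a reaction energy of -68.3 kcal/mol between the separate, relaxed molecules of the two sides, in electronic energy at M06-2X/def2-TZVP//B3LYP-D3(BJ)/def2-SVP in the gas phase. Once more against the starting level, with B3LYP-D3(BJ)/def2-SVP as the reference, M06-2X/def2-TZVP//B3LYP-D3(BJ)/def2-SVP gives a barrier, counted from the separated molecules, that is 3.9 kcal/mol higher, in electronic energy in the gas phase.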